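`CO[C:3]1=[CH:9][C:8](=O)[C@@H:4]1C1OCCO1>>CO/[C:3]([CH:9]=[C:8]=O)=[CH:4]/C1OCCO1`

`CO[C:3]1=[CH:9][C:8](=O)[C@@H:4]1CC#N>>CO/[C:3]([CH:9]=[C:8]=O)=[CH:4]/CC#N`

Read from left to right, both reactions drawn here are of one class: each is an electrocyclic ring opening of a cyclobutenone to a vinylketene.

Unchanged across both members: a cyclobutenone core, that is, a four-membered all-carbon ring holding a ketone, an alkene and a methoxy group. Going round the ring, C3 carries the methoxy group and is double-bonded to C9, C9 carries one hydrogen and is bonded to the carbonyl carbon C8, C8 is bonded to C4, and C4 closes the ring back to C3. Besides its two ring bonds, C4 has one hydrogen and the varied group. The bond changes are identical in the two reactions, so I write them once: C8-C4 breaks, and the drawing has no bond forming anywhere. In the same step, C9-C3 drops to a single bond, C3-C4 rises to a double bond and C8-C9 rises to a double bond. The one changed group sits directly on C4, an atom that gives up a bond to C8. The 1,3-dioxolan-2-yl group of the 1,3-dioxolan-2-yl member is a saturated five-membered ring with two oxygens, attached through the carbon between them. The cyanomethyl member instead has a methylene carrying a cyano group, attached through the methylene. Each product is an open-chain vinylketene, with the ketene unit at C8 and C9, the methoxy group on C3 and the varied group on C4.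

The zero of both barriers is the reactant at its lowest located minimum; which barrier is the lower is said only for gaps over 1.0 kcal/mol; the numbers compared are electronic energies at B3LYP-D3(BJ)/def2-SVP; one set of geometries, from the gas phase, serves both media.

The barriers in the gas phase are 26.5 kcal/mol for the 1,3-dioxolan-2-yl member and 27.2 kcal/mol for the cyanomethyl member: 0.7 kcal/mol apart, and so too close to call.

The 1,3-dioxolan-2-yl member comes to a barrier of 28.6 kcal/mol in a conductor-like polarizable continuum model of acetonitrile, the cyanomethyl member to one of 29.8 kcal/mol; the gap is 1.2 kcal/mol, and the lower barrier is the 1,3-dioxolan-2-yl member's.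

Going from the gas phase to the conductor-like model of acetonitrile, the barrier of the 1,3-dioxolan-2-yl member moves by +2.1 kcal/mol, that of the cyanomethyl member by +2.6 kcal/mol; the gap between the two, counted as the cyanomethyl member's barrier less the 1,3-dioxolan-2-yl member's, changes from +0.7 kcal/mol to +1.2 kcal/mol, by 0.5 kcal/mol.

With 350 pairs of 307 reactions of this class counted, by size, the median move is 1.4 kcal/mol for a barrier and 0.4 kcal/mol for a gap, and eight gaps of ten move by 0.7 kcal/mol or less; 237 of the pairs have a gap that is called in the gas phase: in the conductor-like model of acetonitrile the order is kept in 213 of these, turned round in none and too close to call in 24; this pair is one of those counted.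

As for a further pair of this class, what the gap is in the gas phase serves as the estimate in the conductor-like model of acetonitrile, and eight of ten stay within 0.7 kcal/mol of that; a single barrier is another matter: its median move, 1.4 kcal/mol, is at least twice the gap's, 0.4 kcal/mol; the 0.7 kcal/mol comes from the spread of the gaps' moves and says nothing of the error of the continuum model.

For this pair the gap's move is 0.5 kcal/mol: within the 0.7 kcal/mol that covers eight cases of ten; in the gas phase the two are too close to call; in the conductor-like model of acetonitrile the 1,3-dioxolan-2-yl member has the lower barrier.

How often such an estimate holds was counted on some computed cases of the class; for further cases it may hold less often.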